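Read from the drawn structures, the diene `[CH2:6]=[CH:9][C:1](=[CH2:4])Cl` carries a chlorine atom on C1, an inner carbon of its four-carbon chain, while its two ends C4 and C6 are unsubstituted methylene groups. In the alkene partner `O=C/[CH:7]=[CH:5]/C(F)(F)F`, C7 bears the aldehyde group and C5 the trifluoromethyl group. The whole step is `Cl[C:1]([CH:9]=[CH2:6])=[CH2:4].O=C/[CH:7]=[CH:5]/C(F)(F)F>>O=C[C@@H:7]1[CH2:6][CH:9]=[C:1](Cl)[CH2:4][C@H:5]1C(F)(F)F`. Two bonds form, C6-C7 and C4-C5, and a six-membered carbocycle results. C6-C9 drops to a single bond, C1-C4 drops to a single bond, C7-C5 drops to a single bond, and C9-C1 rises to a double bond. At the saddle point the reacting atoms form a ring of six atoms, in the exo arrangement with the diene s-cis.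

How high is the barrier of this one saddle point, and how does the answer depend on the kind of energy quoted and on the zero of the count? A convention comes before any value: energies are given in electronic energy at ωB97M-V/def2-TZVP//B3LYP-D3(BJ)/def2-SVP in the gas phase, unless something else is named, and a barrier is counted from the separated molecules. Under that convention the calculation finds a barrier in electronic energy above the separated molecules at ωB97M-V/def2-TZVP//B3LYP-D3(BJ)/def2-SVP in the gas phase that comes to 14.7 kcal/mol.

The kinds of energy can now be taken in turn. With the vibrational ground state included, the result is a barrier in electronic energy with zero-point energy above the separated molecules at ωB97M-V/def2-TZVP//B3LYP-D3(BJ)/def2-SVP in the gas phase that comes to 16.4 kcal/mol. The enthalpy of activation is the difference in heat content, thermal terms included, between the saddle point and the chosen starting point. For this step it appears as a barrier in enthalpy above the separated molecules at ωB97M-V/def2-TZVP//B3LYP-D3(BJ)/def2-SVP in the gas phase that comes to 15.6 kcal/mol. What does the passage to free energy do? At the level of the geometry, going from electronic energy to free energy (harmonic, 1 atm) at B3LYP-D3(BJ)/def2-SVP in the gas phase raises the barrier, counted from the separated molecules, by 15.6 kcal/mol. The corresponding quantity with the refined energies is a barrier in free energy (harmonic, 1 atm) above the separated molecules at ωB97M-V/def2-TZVP//B3LYP-D3(BJ)/def2-SVP in the gas phase that comes to 30.2 kcal/mol. When the low vibrational modes are handled differently, one obtains a barrier in free energy (low modes after Grimme, 1 atm) above the separated molecules at ωB97M-V/def2-TZVP//B3LYP-D3(BJ)/def2-SVP in the gas phase that comes to 30.8 kcal/mol. Changing the standard state as well leads to a barrier in free energy (low modes after Grimme, 1 M) above the separated molecules at ωB97M-V/def2-TZVP//B3LYP-D3(BJ)/def2-SVP in the gas phase that comes to 28.9 kcal/mol.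

There remains the starting point of the count. From where else can the climb to this saddle point be reckoned? With the other zero, the same saddle point shows a barrier in electronic energy above the complex of the two partners at ωB97M-V/def2-TZVP//B3LYP-D3(BJ)/def2-SVP in the gas phase that comes to 15.9 kcal/mol. The free-energy counterpart from this zero is a barrier in free energy (low modes after Grimme, 1 atm) above the complex of the two partners at ωB97M-V/def2-TZVP//B3LYP-D3(BJ)/def2-SVP in the gas phase that comes to 19.1 kcal/mol. How far apart do the two zeros lie at the level of the geometry? There, counted from the complex of the two partners the barrier in electronic energy at B3LYP-D3(BJ)/def2-SVP in the gas phase is 3.3 kcal/mol higher than counted from the separated molecules. Keep basis-set superposition in mind: with a double-zeta basis, partners that sit close use each other's basis functions, so the complex and the saddle point both come out a few kcal/mol too low relative to the separated molecules.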